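`C[Si](C)(C)[C:7]1=[N:3][C@@H:5](C)[CH2:8]1`

C8-C5 is the one bond that has to break, and the reaction drawn is `C[Si](C)(C)[C:7]1=[N:3][C@@H:5](C)[CH2:8]1>>C[Si](C)(C)[C:7](=[CH2:8])/[N:3]=[CH:5]/C`. The step drawn here, read from left to right, is a four-electron ring opening of a 1-azetine. The starting molecule, `C[C@H:5]1[CH2:8][C:7]([Si](C)(C)C)=[N:3]1`, is a ring of four atoms, running C7, N3, C5, C8 and back to C7. N3 is the one ring atom that is not carbon, and it carries no hydrogen. The ring's double bond joins C7 and N3. C7 also bears the trimethylsilyl group, attached through silicon, and it has no hydrogen. C5 is a stereocentre: beyond its ring bonds to N3 and C8 it bears one methyl group and one hydrogen. C8 is a plain methylene, bonded to C7 and C5 and bearing two hydrogens. No atom carries a formal charge. One molecule goes to one molecule, with no other reagent, and every atom of the reactant is present in the product. C8-C5 breaks, and it is the ring bond opposite the double bond. No new bond joins two atoms that were apart in the ring. C8-C7 rises to a double bond, N3-C5 rises to a double bond, and C7-N3 drops to a single bond. The product, `[CH2:8]=[C:7](/[N:3]=[CH:5]/C)[Si](C)(C)C`, is an open chain with its two double bonds on either side of C7-N3: the ring and the stereocentre are gone, C8 is a methylene end, and C5 keeps its methyl group and hydrogen. The trimethylsilyl group stays on C7 throughout. Geometries from B3LYP-D3(BJ)/def2-SVP; on them electronic energies in the gas phase, barriers from the reactant at its lowest located minimum. Between B3LYP-D3(BJ)/def2-SVP and B3LYP-D3(BJ)/def2-TZVP this step's barrier moves by -1.3 kcal/mol: from 31.5 kcal/mol to 30.2 kcal/mol. That move has a median of -1.3 kcal/mol in its class (328 steps computed alike) and runs from -1.7 kcal/mol to -0.7 kcal/mol in eight of ten: this step lies inside that span. In eight of ten or more of these steps the class's median, added to the barrier at B3LYP-D3(BJ)/def2-SVP, gave the barrier at B3LYP-D3(BJ)/def2-TZVP to within 0.6 kcal/mol: on a next step of the class computed alike allow for that much. For this step the sum is 30.2 kcal/mol and the barrier at B3LYP-D3(BJ)/def2-TZVP 30.2 kcal/mol: 0.0 kcal/mol apart, within the allowance.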